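At the reactant end of the path stand two molecules, and the atoms that react already carry their labels. The nitrone is `CC[N+:8](=[CH2:2])[O-:9]`: C2 is a methylene end, double-bonded to N8; N8 bears an ethyl group and the formal plus charge; O9, single-bonded to N8, bears the formal minus charge. The alkyne is `Cl[C:4]#[CH:7]`: C4 carries the chlorine, C7 carries a hydrogen, and a triple bond joins them. The drawn product is `CC[N:8]1[CH2:2][C:4](Cl)=[CH:7][O:9]1`.

The bookkeeping can be done from these drawings. Two bonds form. C2-C4 is a new bond between the methylene end and the carbon with the chlorine; O9-C7 is a new bond between the oxygen and the carbon with the hydrogen. C2-N8 drops to a single bond. C4-C7, a triple bond in the alkyne, stands as a double bond in the drawn product. The ring of the drawn product has five atoms: N8, C2, C4, C7 and O9. N8 keeps its ethyl group, and both formal charges are gone.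

The step drawn here, read from left to right, is a 1,3-dipolar cycloaddition of a nitrone to an alkyne.

Three things cannot be read off the drawing: the height of the climb, its place on the path, and the energy of the whole step. For what comes now, energies are given in electronic energy at B3LYP-D3(BJ)/def2-SVP in the gas phase and a barrier is counted from the complex of the two partners, unless something else is named. Likewise, bond orders are Wiberg bond orders in the IAO basis.

Take the path from the reactant end. The atoms to watch are C2 and C4 on one side of the new ring, O9 and C7 on the other. Once 24% of the stretch of the path in which the bonds change lies behind, the electronic energy at B3LYP-D3(BJ)/def2-SVP in the gas phase has come to 14.9 kcal/mol above the complex of the two partners; C2-C4 measures 2.34 Å (bond order 0.20), O9-C7 measures 2.26 Å (0.19).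

How high is the top of the climb? The calculation finds a 16.4 kcal/mol barrier at B3LYP-D3(BJ)/def2-SVP in the gas phase, in electronic energy, above the complex of the two partners. Right beside it stands a 19.5 kcal/mol barrier at ωB97M-V/def2-TZVP//B3LYP-D3(BJ)/def2-SVP in the gas phase, in electronic energy, above the complex of the two partners.

Where does the transition state lie on the way? 35% of the stretch of the path in which the bonds change lies before the transition state. How far have the bond changes come there? Judged by how far the bond changes have come at the transition state, 30% on average (under 40% early, over 60% late), the transition state is early; the per cent of the stretch says where it lies on the way, which is another measure. The path runs in one stage.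

Past the transition state, C2, C4, O9 and C7 are again the atoms to watch. Once 98% of the stretch of the path in which the bonds change lies behind, the electronic energy at B3LYP-D3(BJ)/def2-SVP in the gas phase has come to 35.2 kcal/mol below the complex of the two partners; C2-C4 measures 1.53 Å (bond order 0.97), O9-C7 measures 1.47 Å (0.98).

The path goes on beyond the point at 98% of that stretch: the energy there is still 10.5 kcal/mol above the minimum at the product end of the path. The calculation gives the step a -45.7 kcal/mol reaction energy at B3LYP-D3(BJ)/def2-SVP in the gas phase, in electronic energy, between the minima at the two ends of the path.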